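At the reactant end of the path stand two molecules of one and the same compound, and the reaction as drawn joins them: `CC[CH:6]=[C:9]=O.CC[CH:1]=[C:5]=O>>CC[C@H:6]1[C:9](=O)[C@H:1](CC)[C:5]1=O`. The step drawn here, read from left to right, is a [2+2] cycloaddition of two ketenes to a cyclobutane-1,3-dione.

In one molecule, C6 carries an ethyl group and a hydrogen and is doubly bonded to C9, and C9 is in turn doubly bonded to oxygen. The other molecule repeats this arrangement, with C1 in the place of C6 and C5 in the place of C9. Two bonds form between the molecules. The new bond C6-C5 links the ethyl-bearing carbon of one molecule to the carbonyl carbon of the other, and the new bond C9-C1 links the remaining pair in the opposite sense. C6-C9 drops to a single bond, and C1-C5 drops to a single bond. Both carbon-oxygen double bonds remain in the drawing of the product. That drawing holds a four-membered ring of carbon atoms, in which the two carbonyl carbons alternate with the two carbons bearing ethyl groups. C6 and C1 each keep their hydrogen and their ethyl group, and the drawing fixes the configuration at both of these atoms.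

Three things cannot be read from these drawings. How high is the barrier between the two ends? Where on the path does the transition state lie? And do the two new bonds change together, or one after the other?

Two conventions are needed to follow these questions. By bond order is meant the Wiberg bond order in the IAO basis. Barriers are counted from the complex of the two partners; unless something else is named they are given in electronic energy, in the gas phase, at B3LYP-D3(BJ)/def2-SVP.

The place to start is the pair of contacts between the two molecules, C6-C5 and C9-C1, each read by its length and its bond order. 24% into the stretch of the path in which the bonds change, the electronic energy at B3LYP-D3(BJ)/def2-SVP in the gas phase stands at 16.5 kcal/mol above the complex of the two partners; C6-C5 is 1.90 Å long (bond order 0.44), C9-C1 is 2.83 Å long (0.05).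

The next thing to look for is the top of the climb. Where, then, is the highest point of the path? The transition state comes at 34% of the stretch of the path in which the bonds change. Judged by how far the bond changes have come, the transition state is central. Its height comes next. The calculation arrives at a barrier in electronic energy above the complex of the two partners at B3LYP-D3(BJ)/def2-SVP in the gas phase that comes to 17.8 kcal/mol. Beside it stands a barrier in electronic energy above the complex of the two partners at ωB97M-V/def2-TZVP//B3LYP-D3(BJ)/def2-SVP in the gas phase that comes to 20.6 kcal/mol.

Now the two new bonds, taken one against the other. At the transition state, C6-C5 is further along than C9-C1. As for the sequence, along the path C9-C1 lags behind C6-C5. The path runs in one stage. Each new bond has its own marker on the path: C6-C5 is half changed at 25% of the stretch of the path in which the bonds change, and C9-C1 is half changed at 58% of that stretch.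

The contact to watch next is C9-C1, with C6-C5 beside it and the energy read with them. 75% into the stretch of the path in which the bonds change, the electronic energy at B3LYP-D3(BJ)/def2-SVP in the gas phase stands at 4.8 kcal/mol above the complex of the two partners; C6-C5 is 1.55 Å long (bond order 0.89), C9-C1 is 1.98 Å long (0.64). At 75% of that stretch the path is not yet at its end: the energy there lies 31.5 kcal/mol above the minimum at the product end of the path. The calculation gives a reaction energy of -26.7 kcal/mol in electronic energy between the minima at the two ends of the path at B3LYP-D3(BJ)/def2-SVP in the gas phase.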